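The reaction as drawn is `COC[S@@:6](=O)[O:8][CH2:4][CH:2]=[C:3](C)C>>COC[S:6](=O)(=[O:8])[C:3](C)(C)[CH:2]=[CH2:4]`. Sulfur S6 of the reactant carries a methoxymethyl group, a doubly bonded terminal oxygen and the singly bonded oxygen O8, and it is a stereocentre as drawn. O8 links S6 to the methylene carbon C4, and C4 is bonded to C2, the alkene carbon that bears a hydrogen. The other alkene carbon, C3, bears two methyl groups. The step drawn here, read from left to right, is a [2,3] rearrangement of an allyl sulfinate to an allyl sulfone. The bond C4-O8 breaks and the bond C3-S6 forms. C3-C2 drops to a single bond, C2-C4 rises to a double bond, and O8-S6 rises to a double bond. At the saddle point the reacting atoms form a ring of five atoms. The product is a sulfone in which S6 bears two doubly bonded oxygens, and C3 is a quaternary carbon with S6, two methyl groups and a vinyl group, whose terminal methylene is C4. In this class one molecule passes through the saddle point; level, geometries and harmonic frequencies: B3LYP-D3(BJ)/def2-SVP, gas phase; both barriers count from the reactant at its lowest located minimum. Vibrations keep half a quantum each even at absolute zero: the zero-point energy; its change on the way to the saddle point goes into the barrier. This step shows 31.3 kcal/mol as electronic barrier and 29.6 kcal/mol with zero-point energy, hence a correction of -1.7 kcal/mol. 98 of this class's steps give a median correction of -1.2 kcal/mol; their middle four fifths span -1.5 kcal/mol to -0.9 kcal/mol; the step told here lies under that range. An estimate for a further step of the class: its electronic barrier with 1.2 kcal/mol taken off, give or take 0.3 kcal/mol; at least four counted steps in five bear that out. Checked on this step itself: 30.1 kcal/mol from the rule, 29.6 kcal/mol from the calculation, a distance of 0.5 kcal/mol, outside the margin.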